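The forecaster thought at once about charge on seeing this step: `c1ccc2c(c1)cc(cc2)-c1c2cc(sc2ccc1)C[N:2](C[C@H](C(O)=O)C)CCC[CH2:9][Br:1]>>c12cccc(-c3ccc4ccccc4c3)c2cc(s1)C[N+:2]1(C[C@@H](C)C(O)=O)[CH2:9]CCC1.[Br-:1]`. The change drawn is a ring closure in which an amine drives out bromide from its own chain. The forecaster reasoned that a neutral molecule would create two ions here. It argued that nothing in the gas phase would stabilise them, and it expected the barrier to be raised for that reason. C9 was thought to be open to backside approach as a primary carbon. The forecaster judged that the tether would hold the nucleophile close. It also expected the tether to bend the approach of N2 somewhat away from linear. The two substituents on N2 should reduce its nucleophilicity, while alkyl donation should help stabilise the positive charge. The forecaster pictured the carboxylic acid working in two opposing ways. A contact between its hydroxyl and N2 in the reactant would be given up at the saddle point, while a contact with the departing bromide could be gained. The large ring system might further stabilise the charge separation. The forecaster concluded that these effects would largely offset each other, and it guessed its figure for the free energy barrier from that balance. The forecaster pictured a transition state with ion-pair character, and it expected a strongly stretched carbon-bromine bond. It reasoned that the forming N2-C9 bond would remain longer than the final bond because the bent approach and the substituents on N2 would keep it from closing further.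

A neural network potential named OrbMol v2 produced the energies and coordinates. Energies are gas-phase free energy (298 K and 1 atm, low modes after Grimme), counted from the reactant-side minimum. The ring closure requires a 28.8 kcal/mol barrier, and the blind forecast of 24.0 kcal/mol for the barrier was 4.8 kcal/mol too low. For the step as a whole the computation finds a reaction energy of 5.0 kcal/mol, from start to end of the path, where the products lie together as an ion pair. A single initial conformer lies behind the barrier.

Two bonds now need attention: C9-Br1 is the bond that breaks, and N2-C9 is the bond that forms. For both, Wiberg bond orders are those of GFN2-xTB. The reactant structure has C9-Br1 measuring 1.95 Å at the path's start. The saddle point shows a bond order of 0.52 for C9-Br1 at the saddle and C9-Br1 measuring 2.55 Å at the saddle point. The forecast of 2.60 Å for C9-Br1 came out 0.05 Å too long. The product structure has an N2-C9 distance of 1.53 Å in the path's last minimum. The computed saddle point has a bond order of 0.36 for N2-C9 at the saddle and N2-C9 measuring 1.99 Å in the transition state. The guess of 2.05 Å for N2-C9 lay 0.06 Å too long. The potential imitates ωB97M-V with def2-TZVPD. The uphill reaction energy belongs to the gas phase. A polar solvent stabilises the ammonium and bromide ions, and there such a ring closure runs downhill.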